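`Clc1ccccc1[C:5]([CH:6]=[C:2]=[O:4])=[O:1].[CH:8]#[CH:9]>>Clc1ccccc1-[c:5]1[cH:6][c:2](=[O:4])[cH:9][cH:8][o:1]1`

`CC(=O)OC[C:5](=[O:1])[CH:6]=[C:2]=[O:4].[CH:8]#[CH:9]>>CC(=O)OC[c:5]1[o:1][cH:8][cH:9][c:2](=[O:4])[cH:6]1`

As drawn, from left to right, either reaction is a [4+2] cycloaddition of an alpha-oxoketene with an alkyne to a 4H-pyran-4-one.

Common to the 2-chlorophenyl member and the acetoxymethyl member is the reacting frame. Each alpha-oxoketene carries a ketone, with C5 double-bonded to O1, joined through C5-C6 to a ketene unit in which C6 is double-bonded to C2 and C2 is double-bonded to O4. The partner in both is acetylene, with its triple bond C8-C9. Two bonds form, O1-C8 and C2-C9, and none is drawn as breaking. C5-C6 rises to a double bond, O1-C5 drops to a single bond, C6-C2 drops to a single bond, and C8-C9 is drawn as a double bond in the product. The one group that is changed sits on C5. The 2-chlorophenyl member carries there a benzene ring with chlorine on the carbon next to the point of attachment; the acetoxymethyl member carries a methylene carbon bearing the ester oxygen of an acetate. C5 itself forms and breaks no bond as drawn, and it stands next to O1, which takes the new bond to C8. Each product is a six-membered ring of O1, C8, C9, C2, C6 and C5, with O4 as the carbonyl oxygen on C2 and the changed group on C5.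

The two barriers have the same kind of zero: the separated molecules; both media use one set of geometries, optimised in the gas phase; electronic energy and the level B3LYP-D3(BJ)/def2-SVP apply to every barrier here; gaps of 1.0 kcal/mol or less are left uncalled.

In the gas phase the barrier is 14.8 kcal/mol for the 2-chlorophenyl member and 15.9 kcal/mol for the acetoxymethyl member: the two lie 1.1 kcal/mol apart, and the 2-chlorophenyl member has the lower barrier.

In a conductor-like polarizable continuum model of toluene, the 2-chlorophenyl member has a barrier of 16.2 kcal/mol and the acetoxymethyl member one of 17.3 kcal/mol; the gap is 1.1 kcal/mol, and the lower barrier is the 2-chlorophenyl member's.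

From the gas phase to the conductor-like model of toluene the 2-chlorophenyl member's barrier moves by +1.4 kcal/mol and the acetoxymethyl member's by +1.4 kcal/mol: taken as the acetoxymethyl member's barrier less the 2-chlorophenyl member's, the gap is +1.1 kcal/mol before the change and after, the same to the tenth.

Taking the counted pairs of the class together, 299 pairs of 216 reactions, the same change of medium moves a barrier by 1.4 kcal/mol in the median and a pair's gap by 0.2 kcal/mol, sizes without sign; eight of ten gaps move by 0.4 kcal/mol or less; among the 196 pairs with a called gap in the gas phase the order is the same in the conductor-like model of toluene for 181, the other way round for none and too close to call for 15; this pair is among those counted.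

With a further pair of the class in view, carry the gap over from the gas phase to the conductor-like model of toluene unchanged and allow 0.4 kcal/mol, which covers eight cases of ten; a barrier by itself moves by 1.4 kcal/mol in the median, at least twice as far as a gap (0.2 kcal/mol); what is counted is what the change of medium does to a pair's gap, not the error of the continuum model.

This pair's gap moves by 0.0 kcal/mol, within the allowance of 0.4 kcal/mol; the 2-chlorophenyl member has the lower barrier in the gas phase and in the conductor-like model of toluene alike: the order holds.

How often such an estimate holds was counted on some computed cases of the class; for further cases it may hold less often.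

On the same geometries the more reliable ωB97M-V/def2-TZVP gives gas-phase barriers of 22.5 kcal/mol for the 2-chlorophenyl member and 22.5 kcal/mol for the acetoxymethyl member. By those values the two barriers are too close to rank. In toluene, by the same solvent shifts as above, they become 23.9 kcal/mol for the 2-chlorophenyl member and 23.9 kcal/mol for the acetoxymethyl member, so there the two barriers are too close to rank.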